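Look at the structures first: `COc1ccc(/[CH:6]=[S+:4]/[O-:3])cc1.FC(F)(F)[C:1]#[CH:7]>>COc1ccc([C@@H:6]2[S:4][O:3][C:1](C(F)(F)F)=[CH:7]2)cc1`. On the left, C6 carries an aryl ring with a methoxy group and one hydrogen. C6 is joined by a double bond to S4, which has a formal plus charge and holds O3, with its formal minus charge. In the partner, C1 bears the trifluoromethyl group, C7 bears a hydrogen, and a triple bond joins the two carbons. Which bonds must change? Two bonds form, C6-C7 and O3-C1, while C6-S4 drops to a single bond and C1-C7 drops to a double bond. The new ring holds C6, C7, C1, O3 and S4, five atoms in all.

The step drawn here, read from left to right, is a 1,3-dipolar cycloaddition of a sulfine (a thiocarbonyl oxide) to an alkyne.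

Now, what do you mean when you say "the barrier" of this step? How high is it, and does its number stay put when you change the kind of energy, the level or the medium?

To begin, the level is ωB97M-V/def2-TZVP//B3LYP-D3(BJ)/def2-SVP in the gas phase and the energies are given in electronic energy, unless something else is named; a barrier is counted from the separated molecules. In the calculation, the saddle point carries a barrier of 16.6 kcal/mol in electronic energy above the separated molecules at ωB97M-V/def2-TZVP//B3LYP-D3(BJ)/def2-SVP in the gas phase.

Take the kinds of energy one at a time. Zero-point energy is the energy that a molecule's vibrations hold even in their ground state. Include it and you read a barrier of 17.4 kcal/mol in electronic energy with zero-point energy above the separated molecules at ωB97M-V/def2-TZVP//B3LYP-D3(BJ)/def2-SVP in the gas phase. And enthalpy? There you find a barrier of 17.0 kcal/mol in enthalpy above the separated molecules at ωB97M-V/def2-TZVP//B3LYP-D3(BJ)/def2-SVP in the gas phase. Free energy comes next, with a barrier of 29.8 kcal/mol in free energy (harmonic, 1 atm) above the separated molecules at ωB97M-V/def2-TZVP//B3LYP-D3(BJ)/def2-SVP in the gas phase. Now treat the low modes differently, and you have a barrier of 30.8 kcal/mol in free energy (low modes after Grimme, 1 atm) above the separated molecules at ωB97M-V/def2-TZVP//B3LYP-D3(BJ)/def2-SVP in the gas phase. What about the standard state? The harmonic treatment brings a barrier of 27.9 kcal/mol in free energy (harmonic, 1 M) above the separated molecules at ωB97M-V/def2-TZVP//B3LYP-D3(BJ)/def2-SVP in the gas phase. The treatment of low modes brings a barrier of 28.9 kcal/mol in free energy (low modes after Grimme, 1 M) above the separated molecules at ωB97M-V/def2-TZVP//B3LYP-D3(BJ)/def2-SVP in the gas phase.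

What about other levels on the same geometries? Keeping the structures of the saddle point and of the minima on both sides as B3LYP-D3(BJ)/def2-SVP gave them, the barrier in electronic energy above the separated molecules in the gas phase is 7.8 kcal/mol at B3LYP-D3(BJ)/def2-SVP, 15.4 kcal/mol at B3LYP-D3(BJ)/def2-TZVP, 14.4 kcal/mol at ωB97X-D/6-311+G(d,p), 11.9 kcal/mol at ωB97X-D/def2-SVP and 16.6 kcal/mol at ωB97M-V/def2-TZVP. Now compare each with the level that made the geometries. With the functional kept and the basis set changed, going from B3LYP-D3(BJ)/def2-SVP to B3LYP-D3(BJ)/def2-TZVP//B3LYP-D3(BJ)/def2-SVP, in electronic energy in the gas phase, raises the barrier, counted from the separated molecules, by 7.6 kcal/mol. With both changed, going from B3LYP-D3(BJ)/def2-SVP to ωB97X-D/6-311+G(d,p)//B3LYP-D3(BJ)/def2-SVP, in electronic energy in the gas phase, raises the barrier, counted from the separated molecules, by 6.6 kcal/mol. With the basis set kept and the functional changed, going from B3LYP-D3(BJ)/def2-SVP to ωB97X-D/def2-SVP//B3LYP-D3(BJ)/def2-SVP, in electronic energy in the gas phase, raises the barrier, counted from the separated molecules, by 4.1 kcal/mol.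

And a solvent, in the calculation? Going from the gas phase to a conductor-like polarizable continuum model of acetonitrile at B3LYP-D3(BJ)/def2-SVP, in electronic energy, raises the barrier, counted from the separated molecules, by 1.9 kcal/mol, while going from the gas phase to the SMD (solvation model based on density) continuum model of acetonitrile at B3LYP-D3(BJ)/def2-SVP, in electronic energy, moves the barrier, counted from the separated molecules, by 0.9 kcal/mol, which counts as about the same. Then the second solvent: going from the gas phase to a conductor-like polarizable continuum model of toluene at B3LYP-D3(BJ)/def2-SVP, in electronic energy, raises the barrier, counted from the separated molecules, by 1.1 kcal/mol, while going from the gas phase to the SMD (solvation model based on density) continuum model of toluene at B3LYP-D3(BJ)/def2-SVP, in electronic energy, moves the barrier, counted from the separated molecules, by 0.6 kcal/mol, which counts as about the same.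

Where does the step lead, then? The step shows a reaction energy of -60.1 kcal/mol in electronic energy between the minima at the two ends of the path at B3LYP-D3(BJ)/def2-SVP in the gas phase. It also shows a reaction energy of -52.9 kcal/mol in electronic energy between the minima at the two ends of the path at ωB97M-V/def2-TZVP//B3LYP-D3(BJ)/def2-SVP in the gas phase.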